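The first reaction is drawn as `C[CH-:7]/[NH+:5]=[CH:12]\[CH3:4]>>C[CH2:7][NH:5][CH:12]=[CH2:4]`, and the second reaction as `N/[CH:2]=[C:10](\N)[N:13]=[C:11]=O>>N[CH:2]1[C:11](=O)[N:13]=[C:10]1N`. Which barrier is the higher, that of the hydrogen shift along the charged carbon-nitrogen chain or that of the ring closure of the diamino vinyl isocyanate, and by how much does the gap between them move on the way from electronic energy to free energy?

The first reaction begins with an open chain of five heavy atoms, and the nitrogen stands in the middle of that chain. N5 carries a hydrogen and a formal positive charge, and a double bond joins it to C12. C7, its other neighbour, carries a hydrogen, a methyl group and a formal negative charge. C12 carries a hydrogen and a methyl group, and the carbon of that methyl group is C4. The two formal charges stand on neighbouring atoms, N5 and C7. Hydrogens sit on every atom of the chain: on both methyl groups, on C7, on N5 and on C12.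

What changes here is the place of one hydrogen. H4 starts on C4 and ends on C7, with two atoms of the chain lying between them. C4-H4 breaks and C7-H4 forms. C12-C4 rises to a double bond. The nitrogen ends with single bonds alone, and both formal charges are gone. The product is a neutral amine. One side of N5 now bears an ethyl group, built from C7 and its methyl group, and the other bears a vinyl group, built from C12 and C4, with a terminal methylene at C4. N5 keeps its hydrogen. The heavy atoms stand in the same sequence at the end as at the start.

The second reaction begins with a vinyl isocyanate that bears two amino groups. C2 carries an amino group and a hydrogen, and a double bond joins it to C10. C10 carries the other amino group and is bonded to N13. N13 is joined by a double bond to C11, and C11 by a double bond to an oxygen. N13, C11 and the oxygen make up the isocyanate group. The molecule as drawn has no formal charges. Its hydrogens sit on C2 and on the two amino groups.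

What changes here is how the heavy atoms are linked. C2-C11 forms, and a ring of four atoms closes: C2, C11, N13 and C10. C10-C2 drops to a single bond. N13-C11 drops to a single bond as well. C10-N13 rises to a double bond. C11 keeps its oxygen, now as a ring carbonyl group, and C2 and C10 keep their amino groups. Every hydrogen stays on the atom that carried it in the reactant. The product holds a four-membered ring with a carbonyl group and a carbon-nitrogen double bond inside the ring.

The two drawings part in several ways. The first reaction moves a hydrogen and ends as an open chain, while the second reaction moves none and ends in a ring. The first reactant carries two formal charges, and the second carries none. Oxygen appears in the second reaction alone. Both reactants are open chains with nitrogen among their heavy atoms, and in each reaction exactly one new bond forms.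

Side by side, in the first reaction a hydrogen is among the atoms whose bonds form or break, in the second reaction none is; both start from one molecule and end as one; the two are paired because their electronic barriers lie within 5.0 kcal/mol, their heavy atoms within three, they share no molecule and are not of one class.

The level is ωB97M-V/def2-TZVP on geometries from B3LYP-D3(BJ)/def2-SVP in the gas phase throughout; each barrier is counted from the minimum at the reactant end of the path. Zero-point and thermal terms come from a frequency calculation at B3LYP-D3(BJ)/def2-SVP, at 298.15 K.

The barrier of the first reaction, kind by kind, in kcal/mol: 20.7 (electronic energy), 18.8 (with zero-point energy), 18.0 (enthalpy), 19.8 (free energy, harmonic, 1 atm), 19.6 (free energy, low modes after Grimme, 1 M).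

For the second reaction, in kcal/mol: 24.5 in electronic energy, 23.8 with zero-point energy, 23.3 as an enthalpy, 24.8 as a free energy (harmonic, 1 atm), 24.5 as a free energy (low modes after Grimme, 1 M).

Moving the standard state from 1 atm to 1 M leaves both free-energy barriers as they are: in each reaction one species goes in and one saddle point comes out. The low modes' treatment after Grimme moves the first reaction's barrier by -0.2 and the second's by -0.3 kcal/mol in the last step, apart from the standard state.

In electronic energy the second reaction's barrier is the higher by 3.8 kcal/mol, in free energy (low modes after Grimme, 1 M) by 4.9 kcal/mol: the gap has grown by 1.1 kcal/mol. Zero-point energy gives -1.2, the step to enthalpy -0.3, the step to free energy +0.3 and the last step +0.1 kcal/mol to the first reaction's barrier less the second's; a plus raises the first reaction's barrier against the second's. The largest of the four parts is that of zero-point energy; in 74 of every 100 pairs of this kind (a hydrogen at the changing bonds in one reaction alone; both from one molecule to one) chosen as this one is, computed alike, in which one step leads at all, the same step leads. Adding zero-point energy moves the first reaction's barrier by -1.9 and the second reaction's by -0.7 kcal/mol: the first reaction's step is the lower.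

C4-H4 sits in the methyl group that C12 carries, at one end of the chain as drawn. Before anything changes the first reaction has nine bonds to hydrogen as drawn, the second five. Above 2,500 cm-1 the first reaction has nine modes in the reactant and eight at the saddle point, the second five and five; in both the first count equals the number of bonds to hydrogen atoms; C4-H4, the one bond to hydrogen that breaks in the first reaction, stands beside one such mode that is missing at its saddle point; the second reaction has no bond to hydrogen that breaks and keeps every such mode.

The modes above 2,500 cm-1 move the first reaction's barrier by -4.1 and the second's by +0.4 kcal/mol: the first reaction's part is the lower; all other modes together move the first's by +2.2 and the second's by -1.1 kcal/mol. The zero-point step is the lower where a hydrogen is among the atoms whose bonds form or break, as in 79 of 100 pairs of this kind; here every pair of the kind is counted, whichever step leads, and only the two zero-point steps are compared. Stretches of bonds to hydrogen make up the modes above 2,500 cm-1; the first reaction's saddle point has one such stretch fewer than the reactant, that of the bond to hydrogen that breaks, and that stretch's zero-point energy comes off the barrier; of the gap of 4.5 kcal/mol that the modes above 2,500 cm-1 put between the two zero-point steps, all other modes together close 3.3 kcal/mol again.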